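The bonds to be made and broken can be read from the drawn reaction, `COCO[C:8](=[O:6])[N:7](C)[Si:4](C)(C)C>>COCO/[C:8]([O:6][Si:4](C)(C)C)=[N:7]\C`. As drawn, from left to right, this step is a 1,3-shift of a silyl group from nitrogen to oxygen. The bond to be made is Si4-O6, and the bond to be broken is Si4-N7. Two further bonds change in order: N7-C8 rises to a double bond, and C8-O6 drops to a single bond. The reactant is a neutral carbamate. Its carbonyl carbon, C8, has three neighbours: the carbonyl oxygen O6, the nitrogen N7, and a second oxygen that carries no label. That second oxygen leads on to a methylene carbon, then to a further oxygen and a terminal methyl group, which makes up a methoxymethyl group on the oxygen side of the carbamate. N7 has three neighbours and no hydrogen: C8, a methyl group and Si4. Si4 carries three methyl groups, which makes it a trimethylsilyl silicon, and N7 is its fourth neighbour. O6 has C8 as its one neighbour. Four atoms make up the reacting set: Si4, O6, N7 and C8. O6 and N7 are both bonded to C8 on each side of the arrow. The product is an isomer of the reactant, also neutral. What is new in it is the silyl group on O6 and the double bond between C8 and N7, which leaves N7 with two neighbours, C8 and its methyl group. The methoxymethyl group appears unchanged on both sides. The geometries come from B3LYP-D3(BJ)/def2-SVP; the barriers, electronic energies in the gas phase, count from the reactant at its lowest located minimum. From B3LYP-D3(BJ)/def2-SVP to ωB97M-V/def2-TZVP this step's barrier goes from 23.7 kcal/mol to 21.6 kcal/mol: by -2.1 kcal/mol. Among the 92 steps of its class computed alike the median move is -2.1 kcal/mol; between -3.6 kcal/mol and -1.5 kcal/mol lie eight of ten: this step lies inside that span. A next step of this class computed alike: its barrier at B3LYP-D3(BJ)/def2-SVP plus the class's median, give or take 1.5 kcal/mol, is what to expect at ωB97M-V/def2-TZVP: it held in eight of ten or more of these steps. On this step itself 23.7 kcal/mol with the median added gives 21.6 kcal/mol, 0.0 kcal/mol from the 21.6 kcal/mol at ωB97M-V/def2-TZVP: within that allowance; with nothing added the two barriers lie 2.1 kcal/mol apart; this step is one of the 92 steps counted.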